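In both reactions the partner is `[CH2:4]=[CH:9]C(=O)N(C)C`, which carries the dimethylamide group on C9, one end of the double bond C4-C9. The methyl member pairs it with the diene `C/[CH:6]=[CH:1]/[CH:8]=[CH2:5]`, and the chloro member with the diene `Cl/[CH:6]=[CH:1]/[CH:8]=[CH2:5]`. Each diene has a bare methylene end at C5, and at its other end, C6, it bears the group that varies. Nothing else differs between the two members. Two bonds form, C5-C4 and C6-C9, and a ring of six atoms closes. C8-C1 rises to a double bond, while C1-C6, C5-C8 and C4-C9 each drop to a single bond. The varied group therefore sits directly on an atom that gains a bond, and that atom's new partner is the carbon bearing the dimethylamide group.

Three questions are open. What does replacing methyl by chloro do to the barrier? At the transition state, how far has the bond at the varied carbon come, compared with the bond at the methylene end? Where does each step end?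

What follows is electronic energy at ωB97M-V/def2-TZVP on geometries from B3LYP-D3(BJ)/def2-SVP in the gas phase wherever nothing else is named, with each barrier counted from the separated molecules. In the calculation, from the methyl member to the chloro member the barrier in electronic energy above the separated molecules at ωB97M-V/def2-TZVP//B3LYP-D3(BJ)/def2-SVP in the gas phase goes down by 1.3 kcal/mol, from 16.9 kcal/mol to 15.6 kcal/mol.

Now the two new bonds, C6-C9 at the varied carbon and C5-C4 at the methylene end. Which of them has come further in each member? Bond orders are Wiberg bond orders in the IAO basis, at B3LYP-D3(BJ)/def2-SVP. In the computed structures, C5-C4 is further along than C6-C9 at the transition state of the methyl member, and C5-C4 is further along than C6-C9 at the transition state of the chloro member. Set side by side, the two members are about the same in the mean share of their change in bond order that the two forming bonds have made, the share of its change in bond order that C5-C4 has made, the share of its change in bond order that C6-C9 has made and the synchronicity, all at the transition state.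

Where on the path does each saddle point lie? For this pair, the transition state is early in both members.

Next comes the end of the step, the finished ring. Here the reaction energy in electronic energy between the separate, relaxed molecules of the two sides at ωB97M-V/def2-TZVP//B3LYP-D3(BJ)/def2-SVP in the gas phase for the methyl member, -45.4 kcal/mol, is higher than that for the chloro member, -47.5 kcal/mol.

Back at the barriers, the barrier in electronic energy above the separated molecules at B3LYP-D3(BJ)/def2-SVP in the gas phase for the chloro member, 7.6 kcal/mol, is lower than that for the methyl member, 9.7 kcal/mol.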